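`FC(F)(F)[C:2]#[N+:5][O-:1].O=C1C=CC(=O)[CH:6]=[C:8]1Br`

Five atoms make up the ring in which the bonds change: C2, N5 and O1 from one molecule, C6 and C8 from the other. The whole step on one line: `FC(F)(F)[C:2]#[N+:5][O-:1].O=C1C=CC(=O)[CH:6]=[C:8]1Br>>O=C1C=CC(=O)[C@H:6]2[C:2](C(F)(F)F)=[N:5][O:1][C@@:8]12Br`.

Molecule one, `FC(F)(F)[C:2]#[N+:5][O-:1]`, is trifluoroacetonitrile oxide. Read it as an unbranched chain O1, N5, C2, with a formal negative charge on O1 and a formal positive charge on N5. The trifluoromethyl group sits on C2, and C2 carries nothing else.

Molecule two, `O=C1C=CC(=O)[CH:6]=[C:8]1Br`, is a bromo-para-benzoquinone. Its ring has six carbons: two carbonyl carbons para to each other, linked by two carbon-carbon double bonds. One of those double bonds is C6-C8, and that's the one that reacts. C8 carries the bromine, C6 carries a hydrogen, and each has a carbonyl carbon as its other ring neighbour. The second ring double bond has a hydrogen on each carbon and stays as drawn.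

Now the changes. Two bonds form in the same step: C2-C6 joins the nitrile oxide carbon to the hydrogen-bearing alkene carbon, and O1-C8 joins the oxygen to the bromine-bearing carbon. C6-C8 drops to a single bond, and C2-N5, a triple bond as drawn, ends as a double bond. No bond breaks.

The product, `O=C1C=CC(=O)[C@:8]2(Br)[O:1][N:5]=[C:2](C(F)(F)F)[C@H:6]12`, is bicyclic: an isoxazoline ring fused to the six-membered ring of the quinone. The shared edge is C6-C8. Where everything ends up: the trifluoromethyl group is still on C2, which is now the imine carbon of the new ring and is bonded to C6. N5 sits between C2 and O1 and bears no substituent. The bromine is still on C8, so C8 has four ring-or-group neighbours: bromine, O1, C6 and a carbonyl carbon. C6 keeps its hydrogen. Both carbonyl groups are intact, one on each side of the shared edge.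

54 reactions that we have computed ourselves make up a card of this reaction's class: each, as drawn, a 1,3-dipolar cycloaddition of a nitrile oxide to an alkene, each with a path that joins its two ends; all of them pair a nitrile oxide with a doubly activated cyclic alkene; the same holds of this reaction, which is not one of them. Energies are electronic energies at ωB97M-V/def2-TZVP//B3LYP-D3(BJ)/def2-SVP in the gas phase; a barrier counts from the separated molecules. Eight of ten barriers of the card lie between 5.1 kcal/mol and 12.6 kcal/mol; the median, 7.4 kcal/mol, is the estimate for this reaction. With each member left out in turn, the median of the others misses its barrier by 2.3 kcal/mol on the mean and comes within two kcal/mol for 56% of them. For this reaction the calculation gives a barrier of 11.0 kcal/mol. This barrier lies inside the span in which eight of ten of the card's barriers lie. At 3.6 kcal/mol too low, the estimate's miss is larger than the card's mean error of 2.3 kcal/mol. At the saddle point, C2-C6: between 2.11 Å and 2.24 Å in eight of ten of the card's reactions, 2.16 Å in their median, which is the estimate, 2.11 Å in the calculation, 0.05 Å apart; O1-C8: between 2.20 Å and 2.38 Å in eight of ten of the card's reactions, 2.29 Å in their median, which is the estimate, 2.48 Å in the calculation, 0.19 Å apart. O1-C8 is the longer of the two forming bonds in the card's estimate and in the calculation alike. As judged by how far its bonds have changed, the saddle point is early.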